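`C1CC(/[CH:1]=[CH:4]/[CH2:2][N:5]=[N+:8]=[N-:9])C1`

A cyclobutyl group sits on C1, one end of the carbon-carbon double bond, and an azide group sits on C2, the methylene carbon joined to the other end, C4, in the step `C1CC(/[CH:1]=[CH:4]/[CH2:2][N:5]=[N+:8]=[N-:9])C1>>C1CC([C@H:1]([N:9]=[N+:8]=[N-:5])[CH:4]=[CH2:2])C1`. The step drawn here, read from left to right, is a [3,3]-sigmatropic shift of an allylic azide (Winstein rearrangement).

The reactant holds a chain of three carbons, C1, C4 and C2, with the double bond between C1 and C4, drawn trans. C1 carries one hydrogen and the cyclobutyl group, C4 carries one hydrogen, and C2 carries two hydrogens and the azide group. The cyclobutyl group is a four-membered carbon ring, and none of its bonds changes in this step. The azide group is a chain of three nitrogens. N5 is bonded to C2, N8 stands in the middle with a formal plus charge, and N9 is the terminal nitrogen with a formal minus charge. Both links in this nitrogen chain are drawn as double bonds on each side of the arrow.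

Across the step, N9-C1 forms and N5-C2 breaks. C2-C4 rises to a double bond, and C4-C1 drops to a single bond. The product therefore has a terminal vinyl group, with C2 as its methylene end, and C1 now bears the azide group through N9. N5 is now the terminal nitrogen and carries the formal minus charge, while N8 keeps the formal plus charge. C1 now has four different groups and is drawn as a stereocentre with one configuration.

Barriers from the reactant at its lowest located minimum, in electronic energy, in the gas phase, on geometries optimised at B3LYP-D3(BJ)/def2-SVP. This step's barrier is 26.2 kcal/mol at B3LYP/def2-SVP and 23.4 kcal/mol at B3LYP-D3(BJ)/def2-SVP: it moves by -2.8 kcal/mol. That move has a median of -2.7 kcal/mol in its class (46 steps computed alike) and runs from -2.9 kcal/mol to -2.3 kcal/mol in eight of ten: this step lies inside that span. For a next step of this class computed alike: add the class's median to the barrier at B3LYP/def2-SVP and allow for 0.4 kcal/mol: in eight of ten or more of these steps the sum lay that near the barrier at B3LYP-D3(BJ)/def2-SVP. This step's own sum, 23.5 kcal/mol, misses its barrier at B3LYP-D3(BJ)/def2-SVP by 0.1 kcal/mol: within the allowance; taken as it is, the barrier at B3LYP/def2-SVP misses that at B3LYP-D3(BJ)/def2-SVP by 2.8 kcal/mol; this step is one of the 46 steps counted.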